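`C=C1[C-:3](N)[C:2](=[CH2:4])[N+:1]1(C)N`

Let us put the bonds on the board, by their atom labels. N1-C2 breaks, and of all the bonds in the drawing that is the only one that is lost. C2-C3 rises to a double bond. C2-C4 is drawn as a double bond on both sides of the arrow.

Here is the reactant with its labels, `C=C1[C-:3](N)[C:2](=[CH2:4])[N+:1]1(C)N`. It is a ring of four atoms. N1 is the ammonium centre, with a formal positive charge, a methyl group and an amino group. C2 sits next to it in the ring and bears the methylene C4 outside the ring. C3 is the next ring atom, with a formal negative charge and an amino group of its own. The fourth ring atom carries a second methylene group and links C3 back to N1. Once the ring is open we have `C=C([C:3](N)=[C:2]=[CH2:4])[N:1](C)N`, an open chain with no formal charges, in which C3, C2 and C4 stand in a row with two double bonds meeting at C2.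

What do we want to know? How long is N1-C2 where the changes start, and what does the energy say there? Where on the way does the transition state lie? How high is the barrier? And does the path run in one go, or is there a stop on the way?

Two conventions before any number goes up. For the energies, the level is B3LYP-D3(BJ)/def2-SVP in the gas phase and the energies are given in electronic energy, unless something else is named; a barrier is counted from the minimum at the reactant end of the path. For the bonding, bond orders are Wiberg bond orders in the IAO basis.

We start at the reactant end and look at the ring bond from nitrogen to C2. The calculation gives that at 2% of the stretch of the path in which the bonds change the electronic energy at B3LYP-D3(BJ)/def2-SVP in the gas phase is 4.8 kcal/mol above the minimum at the reactant end of the path, with N1-C2 at 1.59 Å (bond order 0.82).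

Next we look for the top of the path. According to the calculation, the transition state comes at 27% of the stretch of the path in which the bonds change. Judged by how far the bond changes have come, the transition state is early. The climb comes out in the calculation as a barrier of 8.5 kcal/mol in electronic energy above the minimum at the reactant end of the path at B3LYP-D3(BJ)/def2-SVP in the gas phase. On the same geometries the calculation gives a barrier of 11.6 kcal/mol in electronic energy above the minimum at the reactant end of the path at ωB97M-V/def2-TZVP//B3LYP-D3(BJ)/def2-SVP in the gas phase.

How far along is the breaking bond at its midpoint? By the calculation, N1-C2 is half changed at 37% of the stretch of the path in which the bonds change.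

As for stops on the way, the calculation finds that the path runs in one stage.

Now we walk on toward the product end and keep our eyes on the same two atoms, nitrogen and the carbon that was its neighbour in the ring. The calculation gives that at 76% of the stretch of the path in which the bonds change the electronic energy at B3LYP-D3(BJ)/def2-SVP in the gas phase is -5.1 kcal/mol above the minimum at the reactant end of the path, with N1-C2 at 2.19 Å (bond order 0.11).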